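Which groups sit on or next to the reacting atoms? The reaction as drawn is `FC(F)(F)[C:3]([CH:1]=[CH2:9])=[CH2:8].O=C1CC[CH:5]=[C:7]1Br>>O=C1CC[C@@H:5]2[CH2:9][CH:1]=[C:3](C(F)(F)F)[CH2:8][C@:7]12Br`.

The step drawn here, read from left to right, is a Diels-Alder reaction.

What does the diene bring? The diene `FC(F)(F)[C:3]([CH:1]=[CH2:9])=[CH2:8]` is an open chain of four carbons, running C8, C3, C1, C9. Double bonds join C8 to C3 and C1 to C9, and a single bond joins C3 to C1. C8 and C9 are methylene ends. C3 carries the trifluoromethyl group, and C1 carries a hydrogen.

What does its partner bring? The partner `O=C1CC[CH:5]=[C:7]1Br` is a cyclopentenone, a five-membered ring with a ketone group. Its ring double bond joins C5 and C7. C7 carries a bromine atom and is bonded to the carbonyl carbon. C5 carries a hydrogen and is bonded to a ring methylene.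

Which bonds change? Two bonds form: C9-C5 and C8-C7. Each joins a methylene end of the diene to one carbon of the ring double bond. C3-C8 drops to a single bond, C9-C1 drops to a single bond, and C5-C7 drops to a single bond. C1-C3 rises to a double bond. At the saddle point the reacting atoms form a ring of six atoms, and the shape is exo.

What is new in the product? The product `O=C1CC[C@@H:5]2[CH2:9][CH:1]=[C:3](C(F)(F)F)[CH2:8][C@:7]12Br` holds a new six-membered ring, fused to the five-membered ketone ring along C5-C7. The new ring has its carbon-carbon double bond between C1 and C3, with the trifluoromethyl group on C3. C7 now bears the bromine atom, the carbonyl carbon, C5 and C8. C5 bears a hydrogen, a ring methylene, C7 and C9. Both are drawn as stereocentres.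

Geometries from B3LYP-D3(BJ)/def2-SVP; on them electronic energies in the gas phase, barriers from the separated molecules. This step's barrier reads 20.7 kcal/mol at M06-2X/def2-TZVP and 20.9 kcal/mol at ωB97M-V/def2-TZVP, a move by +0.2 kcal/mol. Among the 3,831 steps of its class computed alike the median move is +0.7 kcal/mol; between -0.2 kcal/mol and +1.2 kcal/mol lie eight of ten: this step lies inside that span. In eight of ten or more of these steps the class's median, added to the barrier at M06-2X/def2-TZVP, gave the barrier at ωB97M-V/def2-TZVP to within 0.9 kcal/mol: on a next step of the class computed alike allow for that much. For this step the sum is 21.4 kcal/mol and the barrier at ωB97M-V/def2-TZVP 20.9 kcal/mol: 0.5 kcal/mol apart, within the allowance.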